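In `COc1ccc([N:6]2[CH2:1][C:2](C)(C)[C:4]2=O)cc1>>COc1ccc([N:6]=[C:4]=O)cc1.C[C:2](C)=[CH2:1]`, the bonds to be broken are C2-C4 and C1-N6. No new pair of atoms is joined: C2-C1 rises to a double bond in one product, and N6-C4 rises to a double bond in the other. The reactant holds a four-membered ring. Its nitrogen bears an aryl ring with a methoxy group, and the ring carbon beside the carbonyl bears two methyl groups. One fragment leaves with both methyl groups on C2 and a methylene end at C1; the other keeps the aryl ring on N6 and the oxygen on C4. As drawn, from left to right, this step is a [2+2] cycloreversion of a beta-lactam to an alkene and an isocyanate.

Two matters are open at this point. How high is the saddle point between these structures, and does that height stay one number when the kind of energy changes? And where, in energy, does the path end?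

For the numbers, a convention comes first: energies are given in electronic energy at ωB97M-V/def2-TZVP//B3LYP-D3(BJ)/def2-SVP in the gas phase and a barrier is counted from the reactant at its lowest located minimum, unless something else is named. For this step the calculation finds a barrier of 59.5 kcal/mol at ωB97M-V/def2-TZVP//B3LYP-D3(BJ)/def2-SVP in the gas phase, in electronic energy, above the reactant at its lowest located minimum. That figure is the first rung of a ladder, and every rung stands on the same saddle point and the same reactant.

The next rung brings in zero-point energy, and the step then shows a barrier of 56.6 kcal/mol at ωB97M-V/def2-TZVP//B3LYP-D3(BJ)/def2-SVP in the gas phase, in electronic energy with zero-point energy, above the reactant at its lowest located minimum. Going from electronic energy to electronic energy with zero-point energy at B3LYP-D3(BJ)/def2-SVP in the gas phase lowers the barrier, counted from the reactant at its lowest located minimum, by 2.9 kcal/mol. Enthalpy comes next, with a barrier of 56.7 kcal/mol at ωB97M-V/def2-TZVP//B3LYP-D3(BJ)/def2-SVP in the gas phase, in enthalpy, above the reactant at its lowest located minimum. The harmonic free energy follows, and here the step carries a barrier of 56.7 kcal/mol at ωB97M-V/def2-TZVP//B3LYP-D3(BJ)/def2-SVP in the gas phase, in free energy (harmonic, 1 atm), above the reactant at its lowest located minimum. Going from electronic energy to free energy (harmonic, 1 atm) at B3LYP-D3(BJ)/def2-SVP in the gas phase lowers the barrier, counted from the reactant at its lowest located minimum, by 2.8 kcal/mol.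

The treatment of low modes after Grimme gives each vibration an entropy between that of a harmonic oscillator and that of a free rotor, the closer to the rotor the softer the vibration, while zero-point energy and enthalpy stay harmonic. With that treatment the step shows a barrier of 56.6 kcal/mol at ωB97M-V/def2-TZVP//B3LYP-D3(BJ)/def2-SVP in the gas phase, in free energy (low modes after Grimme, 1 atm), above the reactant at its lowest located minimum.

The last rung is the standard state. Harmonic free energy at the molar standard state gives a barrier of 56.7 kcal/mol at ωB97M-V/def2-TZVP//B3LYP-D3(BJ)/def2-SVP in the gas phase, in free energy (harmonic, 1 M), above the reactant at its lowest located minimum. The low-mode treatment at the same standard state gives a barrier of 56.6 kcal/mol at ωB97M-V/def2-TZVP//B3LYP-D3(BJ)/def2-SVP in the gas phase, in free energy (low modes after Grimme, 1 M), above the reactant at its lowest located minimum. Going from electronic energy to free energy (low modes after Grimme, 1 M) at B3LYP-D3(BJ)/def2-SVP in the gas phase lowers the barrier, counted from the reactant at its lowest located minimum, by 2.9 kcal/mol.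

That leaves the other end of the path. The step ends in a 14.3 kcal/mol reaction energy at ωB97M-V/def2-TZVP//B3LYP-D3(BJ)/def2-SVP in the gas phase, in electronic energy, between the minima at the two ends of the path. The path also carries a 12.5 kcal/mol reaction energy at B3LYP-D3(BJ)/def2-SVP in the gas phase, in electronic energy, between the minima at the two ends of the path.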